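A: Read the groups off the drawing. The reactant `[H]/N=[C:5]1\[C:4](N)([CH3:8])[C:9]1(C)C` is a three-membered carbon ring made of C5, C4 and C9. C5 carries the imine nitrogen outside the ring, C4 carries an amino group and the methyl carbon C8, and C9 carries two methyl groups.

B: And the product?

A: The product `[H]/N=[C:5](/[C:4](N)=[C:9](C)C)[CH3:8]` is an open chain. C8 sits on C5, the imine double bond is kept, and C4 and C9 are joined by a double bond.

B: Then which bonds change?

A: C8-C4 breaks and C5-C9 breaks, while C8-C5 forms. C4-C9 rises to a double bond. The reacting atoms C8, C4, C9 and C5 make up a ring of four atoms at the transition state.

B: A ring opening and a methyl shift in a single step. What would one expect from the drawing alone?

A: The forecaster reasoned that stretching the ring bond would put positive character on C9. It reasoned that the amino-bearing C4 would push bonding electrons toward C9, so that C4 would be depleted and would let its methyl group go toward C5. The forecaster thought the imine nitrogen could absorb electron density for a while, so that C5 could take up the methyl group.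

B: What did that imply for the geometry?

A: The forecaster argued that cleavage of the ring bond would trigger the shift, so C5-C9 should be the more advanced change and should be stretched beyond a bonding distance. The methyl carbon was expected to bridge while staying closer to C4, so that C8-C4 should have changed less in bond order.

B: And the height of the barrier?

A: The forecaster judged that breaking a carbon-carbon bond and bridging a methyl group in a neutral molecule would be demanding. It thought the amino group would bring the cost down, though it expected a real cost to remain.

B: Now the saddle point. How long are the three bonds there?

A: The calculation gives 2.01 Å for C8-C4 and 2.41 Å for C5-C9 and 2.04 Å for C8-C5 at the transition state.

B: So how do the two distance estimates stand?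

A: On the methyl bond to C4: the forecast of 1.95 Å for C8-C4 is 0.06 Å shorter than the calculated value and counts as a hit. On the ring bond: the forecast of 2.15 Å for C5-C9 is 0.26 Å shorter than the calculated value.

B: Distances are one thing. How far has each bond changed?

A: A word on terms: by bond order is meant the Wiberg bond order in the IAO basis, by charge the IAO charge, at B3LYP-D3(BJ)/def2-SVP on the data set's geometries. The calculation gives a bond order of 0.41 for C8-C4 at the transition state, a bond order of 0.26 for C5-C9 and a bond order of 0.42 for C8-C5.

B: The methyl carbon is held from both sides, then. What of the bond that turns double?

A: The calculation gives a bond order of 1.21 for C4-C9.

B: Can these be put as shares of each bond's change?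

A: For the two breaking bonds, C8-C4 has made 60% of its change in bond order, and C5-C9 has made 74% of its change in bond order. For the forming bond, C8-C5 has made 41% of its change in bond order.

B: Which comparison does the calculation allow?

A: Between the ring bond and the new methyl bond: at the transition state, C8-C5 is less advanced than C5-C9. On the two breaking bonds: the blind forecast that C5-C9 would be further along than C8-C4 at the transition state has the numbers leaning in its favour: they put C5-C9 ahead, though not by enough on every measure for a firm call.

B: Where does the saddle point sit between the two sides?

A: By the calculation, on average the three forming and breaking bonds stand at 58% of their change in bond order at the transition state, and the saddle point is central.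

B: The forecaster's story was about charge. Where is the charge among the four atoms?

A: The calculation puts -0.18 e on C9 at the transition state and 0.18 e on C4. The forecaster's guess of positive character on C9 does not hold. The methyl carbon and its new partner carry -0.42 e on C8 and 0.14 e on C5.

B: Then the energies. What is the convention?

A: For all that comes now, barriers are counted from the reactant as the data set optimised it on its own; unless something else is named they are given in electronic energy, in the gas phase, at B3LYP-D3/TZVP. Bond orders and charges are ours, at B3LYP-D3(BJ)/def2-SVP on the geometries of the RGD1 data set; the energies are that set's own, at B3LYP-D3/TZVP; the set assigned the saddle point to this reaction with a trained classifier, and it reports no path followed from it at a DFT level. The data set lists this step in the opposite direction: the side told here as the reactant is the one that it lists as the product, and the barrier told here is counted from the data set's own energies of the saddle point and of that side.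

B: How high is the barrier?

A: The calculation gives a barrier in electronic energy at B3LYP-D3/TZVP in the gas phase (above the reactant as the data set optimised it on its own) that comes to 76.1 kcal/mol.

B: And the estimate?

A: On the barrier: the blind forecast of 34.0 kcal/mol for the barrier in electronic energy at B3LYP-D3/TZVP in the gas phase (above the reactant as the data set optimised it on its own) lies 42.1 kcal/mol under the calculated value.

B: How do the two sides compare?

A: The calculation gives a reaction energy in electronic energy at B3LYP-D3/TZVP in the gas phase (between the molecules of the two sides, each as the data set optimised it on its own) that comes to -25.9 kcal/mol.

B: And the way back?

A: For the back reaction the calculation gives a reverse barrier of 102.0 kcal/mol in electronic energy at B3LYP-D3/TZVP in the gas phase (above the product as the data set optimised it on its own).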